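One new bond has to be made in `C/[N:6]=[C:2](\c1ccc(C#N)cc1)[N:1]=[N+:8]=[N-:5]>>C[n:6]1[c:2](-c2ccc(C#N)cc2)[n:1][n:8][n:5]1`, and that is N6-N5, between the nitrogen that carries the methyl group and the end nitrogen of the azide group. As drawn, no bond breaks outright. Other bonds join the same atoms on both sides and change only in character, becoming part of an aromatic ring: N8-N5 and N1-N8, drawn double on the left, N6-C2, also drawn double there, and C2-N1, drawn single there.

As drawn, from left to right, this step is an azide-tetrazole ring closure.

Now the two structures, side by side. On the left, N6 carries the methyl group and is joined to C2. The same carbon carries a benzene ring with a cyano group in the para position, and it carries the azide chain through N1. That chain runs C2, N1, N8, N5, with a formal positive charge on N8 and a formal negative charge on N5. N5 is the far end of the chain, and N6 stands on the other side of C2, so a bond between the two closes a ring. On the right, the formal charges are gone. The product holds a five-membered ring of four nitrogens and one carbon, with the methyl group on a ring nitrogen and the cyano-bearing benzene ring on the ring carbon.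

How many stages does the path have? The path has a single stage.

How far apart do N6 and N5 stand on that path, and what does the energy do there? For the bonds, the bond orders are of Wiberg's kind, in the IAO basis and the charges are IAO charges. For the energies, barriers are counted from the minimum at the reactant end of the path; unless something else is named they are given in electronic energy, in the gas phase, at B3LYP-D3(BJ)/def2-SVP. The two atoms to watch are the ends of the new bond. In the calculation, 1% into the stretch of the path in which the bonds change, the electronic energy at B3LYP-D3(BJ)/def2-SVP in the gas phase stands at 10.0 kcal/mol above the minimum at the reactant end of the path; N6-N5 is 2.52 Å long (bond order 0.12).

How high is the pass that the molecule has to cross on its way to the ring? The calculation gives a barrier of 13.2 kcal/mol in electronic energy above the minimum at the reactant end of the path at B3LYP-D3(BJ)/def2-SVP in the gas phase. Beside it stands a barrier of 13.9 kcal/mol in electronic energy above the minimum at the reactant end of the path at ωB97M-V/def2-TZVP//B3LYP-D3(BJ)/def2-SVP in the gas phase.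

Where on the path does the transition state lie? The transition state lies at 32% of the stretch of the path in which the bonds change. Judged by how far the bond changes have come, the transition state is early.

At what point does the new bond reach the middle of its change? N6-N5 is half changed at 59% of the stretch of the path in which the bonds change.

The thing to look at next is the length and the bond order between N6 and N5 once more. On the computed path, 76% into the stretch of the path in which the bonds change, the electronic energy at B3LYP-D3(BJ)/def2-SVP in the gas phase stands at 1.8 kcal/mol above the minimum at the reactant end of the path; N6-N5 is 1.68 Å long (bond order 0.86). At 76% of that stretch the path is not yet at its end: the energy there lies 19.5 kcal/mol above the minimum at the product end of the path. For the whole step, the calculation arrives at a reaction energy in electronic energy between the minima at the two ends of the path at B3LYP-D3(BJ)/def2-SVP in the gas phase that comes to -17.7 kcal/mol.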